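`c1ccc([CH:3]=[N+:6]=[N-:7])cc1.C1CC[C:2](=[S:5])CC1`

A phenyl group and a single hydrogen sit on C3 of the diazo compound, and two methylene groups of a six-membered carbon ring flank C2 of the thioketone: `c1ccc([CH:3]=[N+:6]=[N-:7])cc1.C1CC[C:2](=[S:5])CC1>>c1ccc([C@@H:3]2[N:6]=[N:7][C:2]3(CCCCC3)[S:5]2)cc1`. As drawn, from left to right, this step is a 1,3-dipolar cycloaddition of a diazo compound to a thiocarbonyl group. Phenyldiazomethane is a chain of three atoms, C3, N6 and N7, with the phenyl group on its carbon end; N6 bears the formal positive charge and N7 the formal negative charge. In cyclohexanethione, S5 is joined by a double bond to the ring carbon C2 and has no other neighbour. C2 carries no hydrogen. Each molecule offers two reacting ends: C3 and N7 in the diazo chain, C2 and S5 in the thiocarbonyl group. Two bonds form, each linking an end of one molecule to an end of the other: C3-S5 joins the benzylic carbon to sulfur, and N7-C2 joins the terminal nitrogen to the ring carbon. C3-N6 drops to a single bond, and S5-C2 drops to a single bond. The product has a new five-membered ring of C3, N6, N7, C2 and S5, in which neither nitrogen carries a formal charge. C2 is now the spiro centre shared with the carbocycle, bearing S5 and N7, and C3 is a stereocentre bearing the phenyl group, its hydrogen, S5 and N6. In this class two molecules meet at the saddle point; level, geometries and harmonic frequencies: B3LYP-D3(BJ)/def2-SVP; ideal gases, 298.15 K, 1 atm each; barriers count from the separated molecules. Three terms lead from the electronic barrier to the free energy of activation: zero-point energy, thermal enthalpy, and minus the temperature times the entropy, each as a change. This step's barrier goes from 2.1 kcal/mol in electronic energy to 16.0 kcal/mol in free energy: by +13.9 kcal/mol. The entropy term alone comes to +13.2 kcal/mol: at the saddle point two molecules move as one unit, and free motion has turned into vibration. 44 steps counted for the class: a median correction of +14.4 kcal/mol, four in five between +13.7 kcal/mol and +14.9 kcal/mol; this step's correction lies inside that range. On a further step of the class add 14.4 kcal/mol to the electronic barrier and keep a margin of 0.7 kcal/mol: that held in at least four of five counted steps. On this step the rule predicts 16.5 kcal/mol, the calculation finds 16.0 kcal/mol, 0.5 kcal/mol away, inside the margin.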